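In `c1csc([C:8]#[N+:5][O-:3])c1.C[C:2](C(F)(F)F)=[O:4]>>C[C@:2]1(C(F)(F)F)[O:3][N:5]=[C:8](c2cccs2)[O:4]1`, two bonds have to be made, C8-O4 and O3-C2, and none has to be broken outright. C8 is the carbon of the nitrile oxide and carries the thiophene ring, while O3 is the terminal oxygen on N5. C2 and O4 are the carbonyl carbon and oxygen of the ketone, and C2 carries a methyl group and a trifluoromethyl group. O4-C2 drops to a single bond. C8-N5, drawn triple in the reactant, is drawn double in the product. The new ring of the product runs through C2, O3, N5, C8 and O4, five atoms in all. As drawn, from left to right, this step is a 1,3-dipolar cycloaddition of a nitrile oxide to a carbonyl group.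

The saddle point and the minima on both sides were optimised at B3LYP-D3(BJ)/def2-SVP, and at that saddle point the reacting atoms form a ring of five atoms. Every other level discussed here is a single point on those geometries. How high is the barrier at the geometry's own level? And how far does the number differ when the method or the basis set changes?

The energies that come use the setting, unless another is named: electronic energy, B3LYP-D3(BJ)/def2-SVP, the gas phase, with a barrier measured from the separated molecules. For the step itself, the calculation has a 6.4 kcal/mol barrier at B3LYP-D3(BJ)/def2-SVP in the gas phase, in electronic energy, above the separated molecules. For the reaction as a whole, it finds a -35.7 kcal/mol reaction energy at B3LYP-D3(BJ)/def2-SVP in the gas phase, in electronic energy, between the separate, relaxed molecules of the two sides.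

What does the dispersion term contribute on this basis set? Removing it leaves a 12.5 kcal/mol barrier at B3LYP/def2-SVP//B3LYP-D3(BJ)/def2-SVP in the gas phase, in electronic energy, above the separated molecules. The companion figure for the two sides is a -30.0 kcal/mol reaction energy at B3LYP/def2-SVP//B3LYP-D3(BJ)/def2-SVP in the gas phase, in electronic energy, between the separate, relaxed molecules of the two sides. Stated as a shift, at B3LYP-D3(BJ)/def2-SVP, in electronic energy, the D3(BJ) dispersion term lowers the barrier, counted from the separated molecules, by 6.1 kcal/mol.

Now the basis set. With the dispersion term kept and the basis set exchanged, the energies on the same geometries come to a 4.5 kcal/mol barrier at B3LYP-D3(BJ)/6-31G(d)//B3LYP-D3(BJ)/def2-SVP in the gas phase, in electronic energy, above the separated molecules. Beside it stands a -39.5 kcal/mol reaction energy at B3LYP-D3(BJ)/6-31G(d)//B3LYP-D3(BJ)/def2-SVP in the gas phase, in electronic energy, between the separate, relaxed molecules of the two sides. From B3LYP-D3(BJ)/def2-SVP to B3LYP-D3(BJ)/6-31G(d)//B3LYP-D3(BJ)/def2-SVP the barrier, counted from the separated molecules, falls by 1.9 kcal/mol; both barriers are in electronic energy in the gas phase.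

Another functional on this same basis set brings a 7.3 kcal/mol barrier at M06-2X/6-31G(d)//B3LYP-D3(BJ)/def2-SVP in the gas phase, in electronic energy, above the separated molecules. For the two sides it gives a -48.6 kcal/mol reaction energy at M06-2X/6-31G(d)//B3LYP-D3(BJ)/def2-SVP in the gas phase, in electronic energy, between the separate, relaxed molecules of the two sides. From B3LYP-D3(BJ)/def2-SVP to M06-2X/6-31G(d)//B3LYP-D3(BJ)/def2-SVP the barrier, counted from the separated molecules, moves by 0.9 kcal/mol: the two values count as about the same; both barriers are in electronic energy in the gas phase.

The remaining level exchanges functional and basis set at once, and on the same geometries it arrives at a 12.9 kcal/mol barrier at ωB97X-D/def2-TZVP//B3LYP-D3(BJ)/def2-SVP in the gas phase, in electronic energy, above the separated molecules. Its figure for the two sides is a -36.5 kcal/mol reaction energy at ωB97X-D/def2-TZVP//B3LYP-D3(BJ)/def2-SVP in the gas phase, in electronic energy, between the separate, relaxed molecules of the two sides. From B3LYP-D3(BJ)/def2-SVP to ωB97X-D/def2-TZVP//B3LYP-D3(BJ)/def2-SVP the barrier, counted from the separated molecules, rises by 6.5 kcal/mol; both barriers are in electronic energy in the gas phase.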